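We put the reaction on the board as drawn: `O=C[C@H:9]1C[O:2]1>>[O-]C=[C+:9]C[OH:2]`. Which atom of the epoxide ring, or the hydrogen on its aldehyde-bearing carbon, has its charge changed toward the negative side by the greatest amount on the way to the transition state?

The reactant is an epoxide with an aldehyde group on one ring carbon, and the product is an open chain ending in a hydroxyl group. O2-H9 forms, C9-H9 breaks and C9-O2 breaks.

In e, and in the order reactant end of the path, transition state, product end, the named atoms bear these IAO charges, at B3LYP-D3(BJ)/def2-SVP: C9 0.02, -0.12, -0.11; H9 0.15, 0.32, 0.38; O2 -0.38, -0.40, -0.40. C9 is the ring carbon that holds the aldehyde group, and in the calculation on the way to the transition state C9 has become more negative by 0.14 e: the largest such shift among the named atoms. H9 is the hydrogen drawn on that same carbon, bound to the epoxide oxygen in the product, and we see that the largest shift toward positive charge among the named atoms on the way to the transition state is H9's: 0.17 e. Of the whole shift in charge on the named atoms the larger part lies before the transition state.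

Again reactant end, transition state, product end of the path: the Wiberg orders (IAO basis, at B3LYP-D3(BJ)/def2-SVP) of the bonds that change: O2-H9 0.03, 0.46, 0.84; C9-H9 0.92, 0.39, 0.01; C9-O2 0.93, 0.69, 0.44. The synchronicity at the transition state is 0.96: it is counted over the bonds that form or break (O2-H9, C9-H9 and C9-O2), and 1 would mean that all of them have gone through the same share of their change in bond order. Added up over the changing bonds that end at one atom, the Wiberg orders at the reactant end of the path, at the transition state and at the product end come to: C9 (C9-H9 and C9-O2): 1.85, 1.08, 0.45, at the transition state neither lowest nor highest by as much as 0.10; H9 (O2-H9 and C9-H9): 0.95, 0.85, 0.85, at the transition state neither lowest nor highest by as much as 0.10.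

For this passage of H9 across the opening epoxide, where the reacting atoms make a ring of three atoms at the transition state, the computed path has a barrier of 71.8 kcal/mol in electronic energy above the minimum at the reactant end of the path at ωB97M-V/def2-TZVP//B3LYP-D3(BJ)/def2-SVP in the gas phase.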